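The forecaster could see the drawn structures, the bonds marked to change, the level and the medium. It could see no number of the calculation. The step as drawn is `C1[CH:8]=[CH:2][CH:1]=[CH:6]1.COC(=O)[C:3](CO)=[CH2:4]>>COC(=O)[C@:3]1(CO)[C@@H:6]2C[C@@H:8]([CH:2]=[CH:1]2)[CH2:4]1`. The step drawn here, read from left to right, is a Diels-Alder reaction. Partner A is `[CH:2]1=[CH:8]C[CH:6]=[CH:1]1`, which bears C1, C2, C6 and C8, and partner B is `[CH2:4]=[C:3](CO)C(=O)OC`, which bears C3 and C4.

The drawings alone settle the connectivity. In partner A, C8 and C6 are the two ends of the four-carbon run through C2 and C1, and a ring methylene carbon also joins them. In partner B, C3 bears the ester group and the hydroxymethyl group, and C4 is a bare methylene end. Two bonds form, C8-C4 and C6-C3. In the drawn product C2-C1 rises to a double bond, while C8-C2, C1-C6 and C4-C3 each drop to a single bond.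

From this starting point the forecaster reasoned that the ester group on C3 would lower the empty orbital of partner B. It reasoned that the same group would polarize the double bond toward a larger coefficient on C4. The forecaster expected the bond from C8 to the bare methylene end to be the shorter one at the saddle point. It thought that the bond to the doubly substituted C3 would stay stretched. The forecaster reasoned that C3 would resist pyramidalization as it became quaternary. That resistance should push the barrier up, while the ester group should hold it down. The forecaster judged that a strongly exothermic step with long bonds at the saddle point would have an early transition state. It concluded with one figure for the barrier and one length for each forming bond.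

The computed route comes next. The path has a single stage. The reacting atoms at its saddle point form a ring of six atoms. The optimised structure has C8-C4 measuring 2.09 Å at the transition state; the forecast of 2.15 Å for C8-C4 proved 0.06 Å too long, which counts as a hit. For the second forming bond the same structure shows C6-C3 measuring 2.45 Å, and the forecast of 2.55 Å for C6-C3 proved 0.10 Å too long, which counts as a hit. The path closes on C8-C4 measuring 1.56 Å at the product end of the path and C6-C3 measuring 1.60 Å.

How far has the bonding moved at the saddle point? For this question, bond orders are Wiberg bond orders in the IAO basis and charges are IAO charges, at B3LYP-D3(BJ)/def2-SVP. The two forming bonds stand at a C8-C4 bond order of 0.45 at the transition state and a C6-C3 bond order of 0.25. Within partner A the same structure has a C2-C1 bond order of 1.41, a C8-C2 bond order of 1.39 and a C1-C6 bond order of 1.48. The drawn double bond of partner B stands at a C4-C3 bond order of 1.41. Measured as progress, C8-C4 has made 46% of its change in bond order, and C6-C3 has made 27% of its change in bond order. On average the two forming bonds stand at 37% of their change in bond order. The blind forecast that the transition state would be early holds: the saddle point is early. The same structure carries a synchronicity of 0.74 at the transition state.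

The separated partners offer a further set of numbers, their frontier orbitals. Partner A has the HOMO of partner A at -6.0 eV at B3LYP-D3(BJ)/def2-SVP and the LUMO of partner A at -0.6 eV at B3LYP-D3(BJ)/def2-SVP. Partner B has the HOMO of partner B at -7.3 eV at B3LYP-D3(BJ)/def2-SVP and the LUMO of partner B at -1.5 eV at B3LYP-D3(BJ)/def2-SVP. Across the two partners, the gap from the HOMO of partner A to the LUMO of partner B at B3LYP-D3(BJ)/def2-SVP, 4.5 eV, is smaller than the gap from the HOMO of partner B to the LUMO of partner A at B3LYP-D3(BJ)/def2-SVP, 6.7 eV.

Energies enter the account at this point, and energies are given in electronic energy at PBE0-D3(BJ)/def2-TZVP//B3LYP-D3(BJ)/def2-SVP in the gas phase and a barrier is counted from the separated molecules, unless something else is named. What does it cost each partner to take up its shape at the saddle point? Partner A requires 15.2 kcal/mol of electronic energy to distort partner A into its transition-state shape at B3LYP-D3(BJ)/def2-SVP in the gas phase. Partner B requires 12.0 kcal/mol of electronic energy to distort partner B into its transition-state shape at B3LYP-D3(BJ)/def2-SVP in the gas phase. Against these costs stands an electronic interaction energy of -21.7 kcal/mol between the two distorted partners at the transition state at B3LYP-D3(BJ)/def2-SVP in the gas phase. Over the whole step the calculation gives a -31.5 kcal/mol reaction energy between the separate, relaxed molecules of the two sides, in electronic energy at PBE0-D3(BJ)/def2-TZVP//B3LYP-D3(BJ)/def2-SVP in the gas phase.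

Two continuum media serve as a check on the gas-phase picture. At B3LYP-D3(BJ)/def2-SVP, in electronic energy, the SMD (solvation model based on density) continuum model of toluene in place of the gas phase raises the barrier, counted from the separated molecules, by 1.6 kcal/mol. Likewise, at B3LYP-D3(BJ)/def2-SVP, in electronic energy, the SMD (solvation model based on density) continuum model of acetonitrile in place of the gas phase raises the barrier, counted from the separated molecules, by 1.8 kcal/mol.

The remaining question is the height of the barrier across the methods compared. Keeping the structures of the saddle point and of the minima on both sides as B3LYP-D3(BJ)/def2-SVP gave them, the barrier in electronic energy above the separated molecules in the gas phase is 5.6 kcal/mol at B3LYP-D3(BJ)/def2-SVP, 17.1 kcal/mol at B3LYP/6-31G(d), 11.4 kcal/mol at B3LYP-D3(BJ)/def2-TZVP, 12.5 kcal/mol at M06-2X/def2-TZVP and 8.1 kcal/mol at PBE0-D3(BJ)/def2-TZVP. The blind forecast of 14.5 kcal/mol for the barrier in electronic energy above the separated molecules at PBE0-D3(BJ)/def2-TZVP//B3LYP-D3(BJ)/def2-SVP in the gas phase proved 6.4 kcal/mol too high.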